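The forecaster saw the drawn structures, the list of bonds that change, and the method to be used. It saw no energy, no length and no picture of the saddle point. The starting material is `CC(O)[NH:1][C:7](=O)[CH:2]=O`. N1 carries H1 and is bonded to the carbonyl carbon C7, and C7 in turn is bonded to the aldehyde carbon C2. The products are `CC(O)[N:1]=[C:7]=O` and `O=[CH2:2]`. Reading one side against the other, N1-H1 breaks, C7-C2 breaks, and C2-H1 forms. The hydrogen leaves nitrogen and ends on the carbon that departs. The reacting atoms N1, C7, C2 and H1 close a ring of four atoms at the transition state. The carbon on N1 that bears the methyl and hydroxyl groups takes no part in any of this.

From that much the forecaster reasoned toward a barrier. It reasoned that a hydrogen crossing a four-atom ring would find poor overlap, and that the barrier should therefore be high. The forecaster thought two things would ease the climb. The nitrogen lone pair was thought to lean toward C7 already, so that N1-C7 should tighten readily. The forecaster pictured C2 as ready to take up the hydrogen. For the geometry it expected C7-C2 to be stretched clearly beyond its normal length. It expected N1-H1 to be lengthened as well, with the hydrogen roughly midway on its route to C2. The forecaster judged that the energies of the two ends would not differ greatly, and that the saddle point should then lie in the middle of the path. Its guess for the look of the transition state was central.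

Now to the optimised structures, starting with the geometry. At the outset the nitrogen still holds its hydrogen, with N1-H1 measuring 1.02 Å at the reactant end of the path. At the saddle point the calculation has N1-H1 measuring 1.35 Å at the transition state. On this bond, the forecast of 1.35 Å for N1-H1 came out exactly right, which counts as a hit. The hydrogen's new partner is within reach there, as seen from C2-H1 measuring 1.42 Å. The carbon-carbon link comes next. It starts as C7-C2 measuring 1.53 Å at the reactant end of the path, and the saddle point shows C7-C2 measuring 1.98 Å at the transition state. The forecast of 2.05 Å for C7-C2 came out 0.07 Å too long, which counts as a hit.

What moves at the top of the hill can be read from the vibration that carries the molecule across. The saddle point has a single imaginary frequency of 1990i cm-1. Within that motion, C2-H1 makes up 58% of the stretching of the three forming and breaking bonds in the imaginary mode, and N1-H1 makes up 41% of the stretching of the three forming and breaking bonds in the imaginary mode. For the carbon-carbon link, C7-C2 makes up 1% of the stretching of the three forming and breaking bonds in the imaginary mode.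

Lengths say where the atoms are; how much bonding is left between them is a separate question. A word on terms: by bond order is meant the Wiberg bond order in the IAO basis, by charge the IAO charge, at B3LYP-D3(BJ)/def2-SVP. For the two breaking bonds, the bond order of N1-H1 at the transition state, 0.34, and that of C7-C2, 0.35, are about the same. The new bond to hydrogen appears as C2-H1 with a bond order of 0.34 at the transition state, and the bond that becomes part of the isocyanate group as N1-C7 with a bond order of 1.52. Expressed as progress, N1-H1 stands at 61% of its change in bond order, and C7-C2 stands at 62% of its change in bond order. For the forming bond, C2-H1 stands at 37% of its change in bond order. Over the whole set, on average the three forming and breaking bonds stand at 53% of their change in bond order. As to where the saddle point lies on the path, the blind forecast that the transition state would be central holds: the saddle point is central.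

That leaves the height of the hill. The convention comes first: what follows is electronic energy at ωB97M-V/def2-TZVP on geometries from B3LYP-D3(BJ)/def2-SVP in the gas phase wherever nothing else is named, with each barrier counted from the minimum at the reactant end of the path. The two ends of the path are separated by a reaction energy in electronic energy between the minima at the two ends of the path at ωB97M-V/def2-TZVP//B3LYP-D3(BJ)/def2-SVP in the gas phase that comes to 22.2 kcal/mol. At this level the two ends lie further apart in energy than the forecaster expected. On the geometry method alone the molecule faces a barrier in electronic energy above the minimum at the reactant end of the path at B3LYP-D3(BJ)/def2-SVP in the gas phase that comes to 92.1 kcal/mol. A second functional returns a barrier in electronic energy above the minimum at the reactant end of the path at M06-2X/def2-TZVP//B3LYP-D3(BJ)/def2-SVP in the gas phase that comes to 93.3 kcal/mol. The reference method yields a barrier in electronic energy above the minimum at the reactant end of the path at ωB97M-V/def2-TZVP//B3LYP-D3(BJ)/def2-SVP in the gas phase that comes to 93.3 kcal/mol. Against that figure, the blind forecast of 62.0 kcal/mol for the barrier in electronic energy above the minimum at the reactant end of the path at ωB97M-V/def2-TZVP//B3LYP-D3(BJ)/def2-SVP in the gas phase came out 31.3 kcal/mol too low.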